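Question: how high is the barrier of the step `CC(C)(C)[C@@H:7]([CH:6]=[CH2:3])[O:4][C:5](C)=[NH:1]>>CC(C)(C)/[CH:7]=[CH:6]/[CH2:3][NH:1][C:5](C)=[O:4]` at three levels of theory, and what does each change of level do to it?

C7 carries the tert-butyl group, one hydrogen and O4, and it stands next to C6, the inner carbon of the vinyl group whose end is C3. O4 links C7 to C5. C5 also bears a methyl group and a double bond to N1, and N1 carries one hydrogen. In the product N1 is joined to C3, C5 is a carbonyl carbon bearing O4, and C7 and C6 share a double bond, with the tert-butyl group still on C7.

Reading the two sides against each other, N1-C3 forms and O4-C7 breaks. C5-O4 rises to a double bond, and so does C7-C6. N1-C5 drops to a single bond, and so does C6-C3.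

The step drawn here, read from left to right, is a [3,3]-sigmatropic rearrangement of an allylic imidate to an amide (the Overman type).

At the saddle point the reacting atoms N1, C3, C6, C7, O4 and C5 form a ring of six atoms, in a chair.

What remains open is a matter of energy. How high does this saddle point stand above the reactant? How far does a change of level shift that height?

The saddle point and the minima on both sides were optimised at B3LYP-D3(BJ)/def2-SVP, and every other level here is a single point on those structures. Here the level is B3LYP-D3(BJ)/def2-SVP in the gas phase, energies are told in electronic energy and a barrier is measured from the reactant at its lowest located minimum, save where something else is named.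

The other levels go in the order of their names: first B3LYP/6-31G(d), then M06-2X/6-311+G(d,p), whose functional has another name.

For the first of these, in electronic energy in the gas phase, the change from B3LYP-D3(BJ)/def2-SVP to B3LYP/6-31G(d)//B3LYP-D3(BJ)/def2-SVP moves the barrier, counted from the reactant at its lowest located minimum, by 0.3 kcal/mol: the two values count as about the same. For the second, in electronic energy in the gas phase, the change from B3LYP-D3(BJ)/def2-SVP to M06-2X/6-311+G(d,p)//B3LYP-D3(BJ)/def2-SVP raises the barrier, counted from the reactant at its lowest located minimum, by 6.5 kcal/mol.

Next come the barriers themselves. Keeping the structures of the saddle point and of the minima on both sides as B3LYP-D3(BJ)/def2-SVP gave them, the barrier in electronic energy above the reactant at its lowest located minimum in the gas phase is 32.9 kcal/mol at B3LYP-D3(BJ)/def2-SVP, 33.2 kcal/mol at B3LYP/6-31G(d) and 39.4 kcal/mol at M06-2X/6-311+G(d,p).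

One question is left: what energy separates the allylic imidate from the amide at the two ends of the path? The step comes with a -19.7 kcal/mol reaction energy in electronic energy between the reactant and the product, each at its lowest located minimum at B3LYP-D3(BJ)/def2-SVP in the gas phase. Beside it stands a -21.4 kcal/mol reaction energy in electronic energy between the reactant and the product, each at its lowest located minimum at B3LYP/6-31G(d)//B3LYP-D3(BJ)/def2-SVP in the gas phase. The third value is a -17.5 kcal/mol reaction energy in electronic energy between the reactant and the product, each at its lowest located minimum at M06-2X/6-311+G(d,p)//B3LYP-D3(BJ)/def2-SVP in the gas phase.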